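Let us start with what stands on the reacting atoms in `CS[c:7]1o[cH:4][cH:3][cH:9]1.Fc1cccc([CH:8]=[O:6])c1>>CS[C@@:7]12O[C@@H:4]([CH:3]=[CH:9]1)[O:6][C@H:8]2c1cccc(F)c1`. C7 carries the methylthio group and is bonded to the ring oxygen, which also joins C4, and C4 bears a hydrogen. C9 is the ring carbon next to C7, and C3 the ring carbon next to C4. On the partner, C8 carries a hydrogen and the fluorinated benzene ring, and O6 is doubly bonded to C8. Reading across to the product, C7-C8 forms and C4-O6 forms, so two bonds join the two molecules. C8-O6 drops to a single bond, C7-C9 drops to a single bond, C3-C4 drops to a single bond, and C9-C3 rises to a double bond.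

The step drawn here, read from left to right, is a hetero-Diels-Alder reaction of a diene with a heterodienophile.

At the saddle point the reacting atoms form a ring of six atoms, and the shape is endo. That saddle point and the minima on both sides are optimised at B3LYP-D3(BJ)/def2-SVP; every other level on our board is a single point on those geometries. How high is the barrier? What does each other level do to it? And what reaction energy stands at each level?

The setting, unless another is named: electronic energy, B3LYP-D3(BJ)/def2-SVP, the gas phase, with a barrier measured from the separated molecules. We write up the shifts ahead of the barriers themselves, and the dispersion term comes up for a start. At B3LYP-D3(BJ)/def2-SVP, in electronic energy, the D3(BJ) dispersion term lowers the barrier, counted from the separated molecules, by 10.2 kcal/mol. Now the basis set changes: set against B3LYP-D3(BJ)/def2-SVP, B3LYP-D3(BJ)/6-31G(d)//B3LYP-D3(BJ)/def2-SVP moves the barrier, counted from the separated molecules, by 0.5 kcal/mol: the two values count as about the same; both barriers are in electronic energy in the gas phase. Next on the board, set against B3LYP-D3(BJ)/def2-SVP, M06-2X/def2-TZVP//B3LYP-D3(BJ)/def2-SVP raises the barrier, counted from the separated molecules, by 2.0 kcal/mol; both barriers are in electronic energy in the gas phase. At the end of the row, set against B3LYP-D3(BJ)/def2-SVP, ωB97X-D/6-311+G(d,p)//B3LYP-D3(BJ)/def2-SVP raises the barrier, counted from the separated molecules, by 2.6 kcal/mol; both barriers are in electronic energy in the gas phase.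

Now the barriers themselves: on the geometries optimised at B3LYP-D3(BJ)/def2-SVP, the saddle point's and those of the minima on both sides, the barrier in electronic energy above the separated molecules in the gas phase comes to 22.9 kcal/mol at B3LYP-D3(BJ)/def2-SVP, 33.1 kcal/mol at B3LYP/def2-SVP, 22.4 kcal/mol at B3LYP-D3(BJ)/6-31G(d), 24.9 kcal/mol at M06-2X/def2-TZVP, 23.9 kcal/mol at ωB97M-V/def2-TZVP and 25.5 kcal/mol at ωB97X-D/6-311+G(d,p).

How do the product and the separated molecules stand against each other at these levels? We start from a reaction energy of 7.7 kcal/mol between the separate, relaxed molecules of the two sides, in electronic energy at B3LYP-D3(BJ)/def2-SVP in the gas phase. Beside it stands a reaction energy of 17.8 kcal/mol between the separate, relaxed molecules of the two sides, in electronic energy at B3LYP/def2-SVP//B3LYP-D3(BJ)/def2-SVP in the gas phase. Next comes a reaction energy of 6.3 kcal/mol between the separate, relaxed molecules of the two sides, in electronic energy at B3LYP-D3(BJ)/6-31G(d)//B3LYP-D3(BJ)/def2-SVP in the gas phase. We then write down a reaction energy of 4.7 kcal/mol between the separate, relaxed molecules of the two sides, in electronic energy at M06-2X/def2-TZVP//B3LYP-D3(BJ)/def2-SVP in the gas phase. The row goes on with a reaction energy of 2.5 kcal/mol between the separate, relaxed molecules of the two sides, in electronic energy at ωB97M-V/def2-TZVP//B3LYP-D3(BJ)/def2-SVP in the gas phase. It closes with a reaction energy of 5.5 kcal/mol between the separate, relaxed molecules of the two sides, in electronic energy at ωB97X-D/6-311+G(d,p)//B3LYP-D3(BJ)/def2-SVP in the gas phase.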